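`CC(=O)Oc1ccccc1-[n:7]1[n:5][n:1][c:4](C)[n:6]1>>CC(=O)Oc1ccccc1[N-:7][N+:6]#[C:4]C.[N:5]#[N:1]`

`C[c:4]1[n:1][n:5][n:7](-c2ccccc2[N+](=O)[O-])[n:6]1>>C[C:4]#[N+:6][N-:7]c1ccccc1[N+](=O)[O-].[N:1]#[N:5]`

Each of the two reactions drawn here, read from left to right, is a loss of dinitrogen from a 2-substituted tetrazole to a nitrile imine.

Same in the acetoxy member and the nitro member: the core and everything that happens to it. Each reactant has a five-membered ring of four nitrogens and one carbon, with a benzene ring on one of the nitrogens and a methyl group on the carbon. Note to self: the labels mean the same atoms in both drawings. Walking round the ring: N7 carries the benzene ring and is joined to N5 and N6, N5 is joined to N1, N1 to C4, and C4 to N6. C4 also carries the methyl group.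

Two bonds break, C4-N1 and N7-N5, and no new bond is drawn between atoms that were apart. That cuts N1 and N5 out of the ring as a pair: N5-N1 is drawn as a triple bond in the dinitrogen molecule. The other product is the open chain. C4-N6 is drawn there as a triple bond, with the methyl group still on C4, a positive charge on N6 and a negative charge on N7, which keeps the benzene ring.

The one change is a group on the benzene ring. It sits ortho, on the ring carbon next to the one that carries N7: an acetoxy group, bound through oxygen, in the acetoxy member, and a nitro group, bound through nitrogen, in the nitro member. Two ring carbons lie between this group and N7, and its own bonds are drawn unchanged on both sides of each reaction.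

Two barriers that lie 1.0 kcal/mol or less apart count as too close to call; the barriers are given in electronic energy, in the gas phase; either member's barrier starts from the reactant at its lowest located minimum; each structure is the one optimised at B3LYP-D3(BJ)/def2-SVP, whatever the level of its energy.

At B3LYP-D3(BJ)/def2-SVP the calculation gives 38.0 kcal/mol for the acetoxy member and 33.7 kcal/mol for the nitro member: the nitro member has the lower barrier, by 4.3 kcal/mol.

At ωB97M-V/def2-TZVP the barrier is 45.6 kcal/mol for the acetoxy member and 42.1 kcal/mol for the nitro member: the nitro member has the lower barrier, by 3.5 kcal/mol.

The change from B3LYP-D3(BJ)/def2-SVP to ωB97M-V/def2-TZVP moves the acetoxy member's barrier by +7.6 kcal/mol and the nitro member's by +8.4 kcal/mol; taken as the nitro member's barrier less the acetoxy member's, the gap is -4.3 kcal/mol at B3LYP-D3(BJ)/def2-SVP and -3.5 kcal/mol at ωB97M-V/def2-TZVP, a move of 0.8 kcal/mol.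

Across 46 counted pairs of 46 reactions in this class, the same change of level moves a barrier by 7.6 kcal/mol in the median and a pair's gap by 0.4 kcal/mol, sizes without sign; eight of ten gaps move by 1.1 kcal/mol or less; counted over the 30 pairs whose gap is called at B3LYP-D3(BJ)/def2-SVP: the same order at ωB97M-V/def2-TZVP in 26, the other order in none, too close to call in 4; this pair is among those counted.

With a further pair of the class in view, the gap at B3LYP-D3(BJ)/def2-SVP carries over to ωB97M-V/def2-TZVP as it is, within 1.1 kcal/mol in eight cases of ten; against a gap's 0.4 kcal/mol, a barrier's own median move is 7.6 kcal/mol: twice as much or more; what is counted is what the change of level does to a pair's gap, not the error of either level.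

This pair's own move of the gap, 0.8 kcal/mol, lies within the 1.1 kcal/mol that covers eight cases of ten; the nitro member has the lower barrier at B3LYP-D3(BJ)/def2-SVP and at ωB97M-V/def2-TZVP alike: the order holds.

How often such an estimate holds was counted on some computed cases of the class; for further cases it may hold less often.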